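`N#C[C:7]#[N+:4][O-:8].CC(=O)/[CH:6]=[CH:9]/Cl`

Ring to keep in view: five reacting atoms at the saddle point, C6, C7, N4, O8 and C9, with the acetyl carbonyl group s-cis to the reacting C6-C9 double bond. The whole step is `N#C[C:7]#[N+:4][O-:8].CC(=O)/[CH:6]=[CH:9]/Cl>>CC(=O)[C@H:6]1[C:7](C#N)=[N:4][O:8][C@@H:9]1Cl`.

Reading the two molecules as drawn. In `N#C[C:7]#[N+:4][O-:8]`, C7 carries a cyano group and is triply bonded to N4, which bears the formal plus charge; O8 bears the minus. In `CC(=O)/[CH:6]=[CH:9]/Cl`, C6 holds the acetyl group and C9 holds the chlorine. Two new bonds close the ring of the product: C7-C6 forms and O8-C9 forms. C7-N4 drops to a double bond. C6-C9 drops to a single bond. The product `CC(=O)[C@H:6]1[C:7](C#N)=[N:4][O:8][C@@H:9]1Cl` keeps cyano on C7, acetyl on C6 and chlorine on C9.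

Bookkeeping for later: saddle point and minima on both sides were optimised at B3LYP-D3(BJ)/def2-SVP in the gas phase, and every other level named below is a single point on those structures.

Questions I want answered. How high is the barrier at the level of the geometries? What does each of the other four levels do to that number, and by how much? What is the reaction energy at each of them?

Convention, stated once: barriers are counted from the separated molecules; unless something else is named they are given in electronic energy, in the gas phase, at B3LYP-D3(BJ)/def2-SVP.

Shifts, taking the levels in the order of their names. Staying with the nearest name, going from B3LYP-D3(BJ)/def2-SVP to B3LYP/6-31G(d)//B3LYP-D3(BJ)/def2-SVP, in electronic energy in the gas phase, raises the barrier, counted from the separated molecules, by 5.7 kcal/mol. Next in line, going from B3LYP-D3(BJ)/def2-SVP to M06-2X/6-311+G(d,p)//B3LYP-D3(BJ)/def2-SVP, in electronic energy in the gas phase, raises the barrier, counted from the separated molecules, by 4.4 kcal/mol. Then, going from B3LYP-D3(BJ)/def2-SVP to PBE0-D3(BJ)/def2-TZVP//B3LYP-D3(BJ)/def2-SVP, in electronic energy in the gas phase, raises the barrier, counted from the separated molecules, by 1.6 kcal/mol. For the fourth level, going from B3LYP-D3(BJ)/def2-SVP to ωB97M-V/def2-TZVP//B3LYP-D3(BJ)/def2-SVP, in electronic energy in the gas phase, raises the barrier, counted from the separated molecules, by 3.3 kcal/mol.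

Now the barriers themselves, same order: keeping the structures of the saddle point and of the minima on both sides as B3LYP-D3(BJ)/def2-SVP gave them, the barrier in electronic energy above the separated molecules in the gas phase is 9.8 kcal/mol at B3LYP-D3(BJ)/def2-SVP, 15.5 kcal/mol at B3LYP/6-31G(d), 14.2 kcal/mol at M06-2X/6-311+G(d,p), 11.4 kcal/mol at PBE0-D3(BJ)/def2-TZVP and 13.1 kcal/mol at ωB97M-V/def2-TZVP.

Reaction energies, again same order, starting at the level of the geometries. The calculation gives a reaction energy in electronic energy between the separate, relaxed molecules of the two sides at B3LYP-D3(BJ)/def2-SVP in the gas phase that comes to -39.6 kcal/mol. The first single point yields a reaction energy in electronic energy between the separate, relaxed molecules of the two sides at B3LYP/6-31G(d)//B3LYP-D3(BJ)/def2-SVP in the gas phase that comes to -36.6 kcal/mol. Next comes a reaction energy in electronic energy between the separate, relaxed molecules of the two sides at M06-2X/6-311+G(d,p)//B3LYP-D3(BJ)/def2-SVP in the gas phase that comes to -48.9 kcal/mol. After that I have a reaction energy in electronic energy between the separate, relaxed molecules of the two sides at PBE0-D3(BJ)/def2-TZVP//B3LYP-D3(BJ)/def2-SVP in the gas phase that comes to -45.0 kcal/mol. The remaining entry is a reaction energy in electronic energy between the separate, relaxed molecules of the two sides at ωB97M-V/def2-TZVP//B3LYP-D3(BJ)/def2-SVP in the gas phase that comes to -50.2 kcal/mol.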